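`C1CC(C(C2CCC2)[S@@H+:3][SiH2-:6])C1`

The bond to be made, Si6-H3, and the bond to be broken, S3-H3, both stand in the labelled reaction `C1CC(C(C2CCC2)[S@@H+:3][SiH2-:6])C1>>C1CC(C(C2CCC2)[S:3][SiH3:6])C1`. The step drawn here, read from left to right, is a shift of a hydrogen from sulfur to silicon in the Lewis adduct of a silylene with a single thiol molecule, the second half of the insertion into the S-H bond, computed in the gas phase. The left side is a single molecule, charge-separated as drawn: S3 bears a formal positive charge and Si6 a formal negative charge. S3 is a stereocentre in the drawing, and H3 is attached to it. Si6 carries two hydrogen atoms, neither of them the former H3, and is directly bonded to S3, which places H3 two bonds away from its new partner. The carbon attached to sulfur is a methine carbon carrying two cyclobutyl groups, each a four-membered carbocycle. The right side is also a single molecule, a neutral sulfide with a silyl group on one side of the sulfur and the dicyclobutylmethyl group on the other. Si6-H3 forms, and Si6 then holds three hydrogen atoms, with the former H3 as the third. S3-H3 breaks, and S3 no longer carries a hydrogen atom. Neither formal charge remains in the product: S3 is a neutral two-coordinate sulfur and Si6 a neutral silicon. The drawn product has no stereocentre. The class is one in which one molecule becomes another; everything here is at B3LYP-D3(BJ)/def2-SVP in the gas phase, the geometries and harmonic frequencies too; both reaction energies are taken between the reactant and the product, each at its lowest located minimum, the reactant side's energy being taken off the product side's. In electronic energy the reaction energy is -42.5 kcal/mol, with zero-point energy -41.8 kcal/mol: this step's correction comes to +0.7 kcal/mol. Zero-point energy is what vibrations hold even at absolute zero, and the correction is its change from the reactant side to the product side; no molecule is gained or lost here, so the correction reflects stiffer or softer vibrations, not more or fewer of them. Whatever the class, over 17,607 computed steps in which one molecule becomes another, the largest with 26 non-hydrogen atoms, the corrections centre on a median of 0.0 kcal/mol, with four in five between -0.9 kcal/mol and +1.9 kcal/mol; where no class is known, the rule by the count of molecules adds nothing to the electronic reaction energy; keep a margin of 1.9 kcal/mol. Among 141 counted steps of this class the median correction is +0.8 kcal/mol; +0.7 kcal/mol to +1.0 kcal/mol holds four in five; this step lies at the lower end of that range. The reaction energy with zero-point energy of a further step of this class is estimated as its electronic reaction energy plus 0.8 kcal/mol, the margin being 0.2 kcal/mol, that range's farthest reach from its median, which covers at least four in five of the counted steps; the two margins come from how far the corrections scatter; the error of the level itself is in neither. This step by the count of molecules: -42.5 kcal/mol unchanged, against -41.8 kcal/mol from the calculation, a gap of 0.7 kcal/mol, inside the count's margin of 1.9 kcal/mol. The class's rule, worked likewise: -42.5 kcal/mol plus 0.8 kcal/mol gives -41.7 kcal/mol, and that lies 0.1 kcal/mol from the computed -41.8 kcal/mol, inside the class's margin of 0.2 kcal/mol; on this step the class's rule is the closer of the two.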